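The question is which bonds change in this step and what barrier it has. In `C[N+:7](=[CH2:4])[C-:2](C(=O)CC#N)[C:1](CC#N)=[O:3]>>C[N:7]1[CH2:4][O:3][C:1](CC#N)=[C:2]1C(=O)CC#N`, a methyl group sits on N7, a cyanoacetyl group on C2 and a cyanomethyl group on C1. As drawn, from left to right, this step is a ring closure of an acyl azomethine ylide to a 4-oxazoline. The reactant carries a formal positive charge on N7 and a formal negative charge on C2, which lies between the two carbonyl carbons and is bonded to N7. N7 is double-bonded to the methylene carbon C4, and C1 is double-bonded to the carbonyl oxygen O3. C4-O3 forms, joining the methylene end to that oxygen. N7-C4 drops to a single bond, C1-O3 drops to a single bond, and C2-C1 rises to a double bond. Both formal charges are gone in the product. Its five-membered ring is made up of N7, C4, O3, C1 and C2. As its zero a barrier has the reactant at its lowest located minimum; nothing was optimised in a solvent model: the gas-phase geometries are kept, and the energy in such a model is computed on them as they are; all barriers rest on electronic energies from B3LYP-D3(BJ)/def2-SVP. This step has a barrier of 3.2 kcal/mol in a conductor-like polarizable continuum model of acetonitrile and one of 2.6 kcal/mol in the SMD (solvation model based on density) continuum model of acetonitrile; that makes a shift of -0.6 kcal/mol. Across the 43 steps counted in this class, this change of model moves the barrier by -0.5 kcal/mol in the median; -0.7 kcal/mol to -0.4 kcal/mol covers eight of ten steps; this step is one of the counted; it lies within that span. Turning to a further step of this class, the barrier in the conductor-like model of acetonitrile less 0.5 kcal/mol serves as the estimate of the one in the SMD model of acetonitrile, plus or minus 0.2 kcal/mol (so far does the span reach from its median); the margin is on the shift alone, not on how true either model is. For the step at hand, 3.2 kcal/mol less 0.5 kcal/mol gives 2.7 kcal/mol; the calculation in the SMD model of acetonitrile gives 2.6 kcal/mol; the two lie 0.1 kcal/mol apart, inside the margin; the barrier in the conductor-like model of acetonitrile, left as it is, lies 0.6 kcal/mol from the value computed in the SMD model of acetonitrile.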